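At the reactant end of the path stand two partners, and the drawing is all that can be taken on trust so far: `Br[C:4]#[N+:8][O-:1].CC(C)(C)[C:3](C1CC1)=[S:6]>>CC(C)(C)[C@:3]1(C2CC2)[O:1][N:8]=[C:4](Br)[S:6]1`. As drawn, from left to right, this step is a 1,3-dipolar cycloaddition of a nitrile oxide to a thiocarbonyl group.

Look at the left side atom by atom. C4 carries the bromine and is drawn triple-bonded to N8; N8 bears the positive formal charge, and O1, joined to N8, bears the negative one. N8 stands between O1 and C4, so these three atoms make a chain with two open ends. In the other partner C3 carries a tert-butyl group and a cyclopropyl group, and S6 is double-bonded to C3.

Now the right side. Two bonds form, C4-S6 and O1-C3. Each end of the chain has found a different atom of the other partner. S6-C3 drops to a single bond, and C4-N8 is drawn double. Count the ring: O1, N8 and C4 come from one partner, C3 and S6 from the other, and these five atoms close a ring. The bromine stays on C4. C3 has four different neighbours there: O1, S6, the tert-butyl group and the cyclopropyl group.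

Energies and distances lie outside the drawing, and those are the things to test. The figures rest on a convention: unless something else is named, barriers are counted from the complex of the two partners and given in electronic energy, in the gas phase, at B3LYP-D3(BJ)/def2-SVP. Bond orders are Wiberg bond orders in the IAO basis.

Where does the transition state lie? The transition state lies at 26% of the stretch of the path in which the bonds change. Judged by how far the bond changes have come at the transition state, 20% on average (under 40% early, over 60% late), the transition state is early; the per cent of the stretch says where it lies on the way, which is another measure. The path has a single stage.

And C4 and S6, O1 and C3: how far apart do they stand on the climb? At 25% of the stretch of the path in which the bonds change, the electronic energy at B3LYP-D3(BJ)/def2-SVP in the gas phase is 5.7 kcal/mol above the complex of the two partners, with C4-S6 at 2.50 Å (bond order 0.23), O1-C3 at 2.50 Å (0.15).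

How high is the barrier? The calculation gives a 5.7 kcal/mol barrier in electronic energy above the complex of the two partners at B3LYP-D3(BJ)/def2-SVP in the gas phase. Beside it stands an 8.2 kcal/mol barrier in electronic energy above the complex of the two partners at ωB97M-V/def2-TZVP//B3LYP-D3(BJ)/def2-SVP in the gas phase.

And what do C4-S6 and O1-C3 look like on the far side of the barrier? At 76% of the stretch of the path in which the bonds change, the electronic energy at B3LYP-D3(BJ)/def2-SVP in the gas phase is 15.2 kcal/mol below the complex of the two partners, with C4-S6 at 1.94 Å (bond order 0.88), O1-C3 at 1.89 Å (0.62). From the point at 76% of that stretch the energy has 21.5 kcal/mol yet to fall to the minimum at the product end of the path. The step comes out with a -36.7 kcal/mol reaction energy in electronic energy between the minima at the two ends of the path at B3LYP-D3(BJ)/def2-SVP in the gas phase. For steps of this kind the more reliable ωB97M-V/def2-TZVP puts the reaction energy about 10 kcal/mol lower than B3LYP-D3(BJ)/def2-SVP does, which would make it about -47 kcal/mol for this step.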